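`[CH:6]#[N+:3][CH2-:5].c1coc([C:8]#[CH:2])c1>>c1coc([C:8]2=[CH:2][CH2:5][N:3]=[CH:6]2)c1`

`c1ccc([C:6]#[N+:3][CH2-:5])cc1.c1coc([C:8]#[CH:2])c1>>c1ccc([C:6]2=[N:3][CH2:5][CH:2]=[C:8]2c2ccco2)cc1`

Read from left to right, both reactions drawn here are of one class: each is a 1,3-dipolar cycloaddition of a nitrile ylide to an alkyne.

In the hydrogen member and the phenyl member alike, the alkyne partner is the same molecule: a terminal alkyne whose carbon C8 is bonded to a furan ring, at the ring carbon next to the oxygen, and whose carbon C2 bears a hydrogen atom. The furan ring is drawn unchanged in the products. The nitrile ylide in each member is a three-atom chain of C6, N3 and C5, with a formal positive charge on N3 and a formal negative charge on the methylene end C5; C6 is joined to N3 by a triple bond. In both reactions two new bonds form: C6-C8 and C5-C2. No bond is drawn as breaking. C8-C2, triple in the alkyne, is drawn as a double bond in the product, the carbon-nitrogen triple bond of the ylide appears as a double bond as well, and the formal charges are gone. The one group that is changed stands on C6: a hydrogen atom in the hydrogen member, a phenyl ring in the phenyl member. C6 is one end of the new bond C6-C8, and the varied group therefore sits directly on a reacting atom. Each product is a neutral five-membered ring of four carbons and one nitrogen, with the furan ring as a substituent; in the phenyl member's product the phenyl ring is attached to the carbon of the ring's carbon-nitrogen double bond.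

A gap is called only where it is larger than 1.0 kcal/mol; a barrier means, for both members, the height above the separated molecules; the numbers compared are electronic energies in the gas phase; both levels are asked on one set of geometries, optimised at B3LYP-D3(BJ)/def2-SVP. At M06-2X/def2-TZVP, the hydrogen member has a barrier of 7.5 kcal/mol and the phenyl member one of 6.0 kcal/mol: the phenyl member has the lower one, by 1.5 kcal/mol. The barriers at ωB97M-V/def2-TZVP are 7.3 kcal/mol for the hydrogen member and 5.5 kcal/mol for the phenyl member; the phenyl member's is the lower by 1.8 kcal/mol. Between M06-2X/def2-TZVP and ωB97M-V/def2-TZVP the two barriers move by -0.2 kcal/mol (the hydrogen member) and -0.5 kcal/mol (the phenyl member); taken as the phenyl member's barrier less the hydrogen member's, the gap is -1.5 kcal/mol at M06-2X/def2-TZVP and -1.8 kcal/mol at ωB97M-V/def2-TZVP, a move of 0.3 kcal/mol. Taking the counted pairs of the class together, 173 pairs of 185 reactions, the sizes of the moves have these medians: 0.4 kcal/mol for a barrier, 0.2 kcal/mol for a gap; for eight of ten gaps the move is 0.3 kcal/mol or less; counted over the 101 pairs whose gap is called at M06-2X/def2-TZVP: the same order at ωB97M-V/def2-TZVP in 97, the other order in none, too close to call in 4; this pair is one of those counted. Should a further pair of this class come up, what the gap is at M06-2X/def2-TZVP serves as the estimate at ωB97M-V/def2-TZVP, and 0.3 kcal/mol is what eight of ten keep within; a single barrier is another matter: its median move, 0.4 kcal/mol, is at least twice the gap's, 0.2 kcal/mol; what is counted is how the change of level carries through a pair, not the error of either level. Worked on this pair: a move of 0.3 kcal/mol, within the 0.3 kcal/mol that eight of ten keep; the phenyl member has the lower barrier at M06-2X/def2-TZVP and at ωB97M-V/def2-TZVP alike: the order holds.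

How often such an estimate holds was counted on some computed cases of the class; for further cases it may hold less often.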